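What happens to the atoms in this step, and how high is its barrier?

Look first at what sits on the reacting atoms in the drawing: `C[C:7](N)([C:2]#N)[C-:1]=[NH2+:8]>>C/[C:7](N)=[C:1](\[C:2]#N)[NH2:8]`. A carbon-carbon bond forms, a carbon-carbon bond breaks, a carbon-carbon single bond becomes a double bond and a carbon-nitrogen double bond becomes a single bond: this pattern the step shares with the other members of its class, steps that start from one molecule, all from a public data set, all recomputed at one level. The class takes in which changing bonds share an atom and leaves out all else in a structure; in size the members go up to 9 non-hydrogen atoms.

Now the atoms one at a time. C7 has four different neighbours: a methyl group, an amino group, the cyano group, attached through its carbon C2, and C1. C1 has only two neighbours as drawn, C7 and N8, and it bears no hydrogen. It carries the formal negative charge and is double-bonded to N8. N8 bears two hydrogens and carries the formal positive charge. The two formal charges stand on neighbouring atoms, and the molecule as a whole is neutral.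

Four bonds change between these atoms. C7-C2 breaks and C1-C2 forms. C1-N8 drops to a single bond, and C1-C7 rises to a double bond. At the saddle point, C1, C2 and C7 form a three-membered ring, with N8 outside it. The product has no formal charges: C1 now bears the cyano group and N8 as an amino group, C7 bears its methyl and amino groups, and across the new double bond the cyano group stands on the same side as the methyl group.

Both barriers count from the minimum at the reactant end of the path, at B3LYP-D3(BJ)/def2-SVP, with geometries and harmonic frequencies of that level, as an ideal gas at 298.15 K and 1 atm; in this class one molecule passes through the saddle point. Zero-point energy, thermal enthalpy and entropy all change on the way up; the first two changes, and minus the temperature times the third, make the electronic barrier a free energy of activation. The electronic barrier of this step, 23.0 kcal/mol, becomes 21.7 kcal/mol in free energy: the correction amounts to -1.3 kcal/mol. 114 steps of the class are counted: their median correction is -1.3 kcal/mol, and four of five run from -2.2 kcal/mol to -0.5 kcal/mol; this step's correction lies inside that range. On a further step of the class take 1.3 kcal/mol off the electronic barrier and keep a margin of 0.9 kcal/mol: that held in at least four of five counted steps. Here: 21.7 kcal/mol with the median correction, 21.7 kcal/mol by the calculation: 0.0 kcal/mol apart, inside the margin.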